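For the step `[H]/N=[C:6](\NC)[C:9](=O)[CH3:5]>>[H]/N=[CH:6]\NC.O=[C:9]=[CH2:5]`, what is the barrier at two levels of calculation, and where does the step stand among the others of its class?

A class here gathers steps in which the same bonds change; in this step a carbon-hydrogen bond forms, a carbon-carbon bond breaks, a carbon-hydrogen bond breaks and a carbon-carbon single bond becomes a double bond; its fellow members are steps that start from one molecule, from two public data sets, recomputed here. The sorting looks at the changing bonds and at which of them share an atom, at nothing beyond in the molecule; the members hold up to 10 non-hydrogen atoms.

C6-H5 has to be made, C5-H5 and C6-C9 have to be broken, and C9-C5 rises to a double bond. The reactant is a single molecule, a ketone whose carbonyl carbon C9 is bonded to the methyl carbon C5 and to C6. C5 carries H5 and two further hydrogens. C6 is an amidine carbon: besides its bond to C9, it has a double bond to an imine nitrogen that carries one hydrogen, and a single bond to a second nitrogen that carries one hydrogen and a methyl group. At the saddle point the reacting atoms C6, H5, C5 and C9 form a ring of four atoms. The step ends in two molecules. One is a formamidine, in which C6 now bears the former H5 where the reactant had C9. The other is ketene, in which C5 is now a methylene end and C9 bears only C5 and the oxygen.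

The geometries come from B3LYP-D3(BJ)/def2-SVP; the barriers, electronic energies in the gas phase, count from the minimum at the reactant end of the path. +1.1 kcal/mol: by so much this step's barrier moves from M06-2X/def2-TZVP, 87.0 kcal/mol, to ωB97M-V/def2-TZVP, 88.1 kcal/mol. Eight of ten of the 309 steps of its class computed alike show a move between -1.6 kcal/mol and +1.3 kcal/mol, with a median of +0.2 kcal/mol: this step lies inside that span. In the median the class hardly moves, by +0.2 kcal/mol: what matters is the allowance; for a next step computed alike expect the barrier at ωB97M-V/def2-TZVP within 1.8 kcal/mol of its barrier at M06-2X/def2-TZVP plus the class's median: eight of ten or more of the counted steps lay inside. If nothing is added, this step's barrier at M06-2X/def2-TZVP is 1.1 kcal/mol off the one at ωB97M-V/def2-TZVP; once the median is added the distance is 0.9 kcal/mol (the sum: 87.2 kcal/mol): within the allowance. The 309 steps counted include this step.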